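`C=CC[N+:3](=[CH2:8])[O-:1].C[C:5]#[C:2]C(F)(F)F`

Two bonds have to be made, C8-C5 and O1-C2, in the reaction as drawn: `C=CC[N+:3](=[CH2:8])[O-:1].C[C:5]#[C:2]C(F)(F)F>>C=CC[N:3]1[CH2:8][C:5](C)=[C:2](C(F)(F)F)[O:1]1`. The step drawn here, read from left to right, is a 1,3-dipolar cycloaddition of a nitrone to an alkyne. No bond is lost as drawn: C8-N3 drops to a single bond and C5-C2 drops to a double bond. The nitrone `C=CC[N+:3](=[CH2:8])[O-:1]` is a three-atom chain of O1, N3 and C8. N3 carries an allyl group and the formal positive charge, O1 carries the formal negative charge, and C8 is a methylene end double-bonded to N3. The alkyne `C[C:5]#[C:2]C(F)(F)F` has a methyl group on C5 and a trifluoromethyl group on C2, with a triple bond between those two carbons. The product `C=CC[N:3]1[CH2:8][C:5](C)=[C:2](C(F)(F)F)[O:1]1` holds a new ring of five atoms, and neither N3 nor O1 carries a formal charge in it. C8 is now a ring methylene, C5 bears the methyl group, and C2 bears the trifluoromethyl group and the ring oxygen O1. On geometries from B3LYP-D3(BJ)/def2-SVP throughout: electronic energies in the gas phase, with barriers from the complex of the two partners. This step's barrier reads 14.3 kcal/mol at B3LYP/def2-SVP and 12.3 kcal/mol at B3LYP-D3(BJ)/def2-SVP, a move by -2.0 kcal/mol. Over 55 steps of the class, computed alike, that change has a median of -1.9 kcal/mol; its middle eight tenths run from -3.0 kcal/mol to -0.6 kcal/mol: this step lies inside that span. For a next step computed alike, put the B3LYP-D3(BJ)/def2-SVP barrier at the B3LYP/def2-SVP barrier plus the class's median, allowance 1.3 kcal/mol: in the class itself that held for eight of ten or more of the steps. If nothing is added, this step's barrier at B3LYP/def2-SVP is 2.0 kcal/mol off the one at B3LYP-D3(BJ)/def2-SVP; the sum with the median, 12.4 kcal/mol, is 0.1 kcal/mol off, within the allowance. The 55 steps counted include this step.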